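Which bonds change in `CC(=O)OC[C:1]1(COC(C)=O)[N:3]=[N:7][CH2:4][S:8]1>>CC(=O)OC[C-:1](COC(C)=O)[S+:8]=[CH2:4].[N:3]#[N:7]`, and how high is the barrier of this step?

Two bonds have to break, C4-N7 and N3-C1, and the bonds to be made are extra bonds between atoms already joined, N7 to N3 and C4 to S8. The step drawn here, read from left to right, is a loss of dinitrogen from a 2,5-dihydro-1,3,4-thiadiazole to a reactive thiocarbonyl ylide, which goes on to a thiirane in the Barton-Kellogg olefination. Take the reactant `CC(=O)OC[C:1]1(COC(C)=O)[N:3]=[N:7][CH2:4][S:8]1` atom by atom. Its ring has five members: C1, N3, N7, C4 and S8. C1 is a quaternary ring carbon; it bears S8 and N3 in the ring and, outside it, two identical arms, each a methylene group whose oxygen carries an acetyl group. N3 and N7 are joined by a double bond. C4 is a methylene carbon with two hydrogens, and it links N7 to S8. S8 is a ring sulfur with two single bonds and a formal charge of zero. Breaking C4-N7 and N3-C1 opens the ring on both sides of the nitrogen pair, which leaves as `[N:3]#[N:7]`, with a triple bond between N7 and N3. The other product is the open chain `[CH2:4]=[S+:8][C-:1](COC(C)=O)COC(C)=O`. In it, C4-S8 rises to a double bond, and S8 bears a formal positive charge. C1 has lost its bond to nitrogen and bears a formal negative charge. These two formal charges stand on neighbouring atoms, and the open chain is neutral overall, as the reactant is. Counted from the reactant at its lowest located minimum: electronic energies, gas phase, geometries from B3LYP-D3(BJ)/def2-SVP throughout. This step's barrier is 25.5 kcal/mol at B3LYP-D3(BJ)/def2-SVP and 29.5 kcal/mol at ωB97M-V/def2-TZVP: it moves by +4.0 kcal/mol. The moves of 36 steps computed alike in its class have the median +4.7 kcal/mol; eight of ten of those steps lie between +2.7 kcal/mol and +5.6 kcal/mol: this step lies inside that span. The class's median added to the barrier at B3LYP-D3(BJ)/def2-SVP estimates the barrier at ωB97M-V/def2-TZVP for a next step computed alike, 2.0 kcal/mol being the allowance: it held in eight of ten or more of these steps. Left as it stands, this step's 25.5 kcal/mol at B3LYP-D3(BJ)/def2-SVP lies 4.0 kcal/mol from its barrier at ωB97M-V/def2-TZVP; the median puts the sum at 30.2 kcal/mol, a distance of 0.7 kcal/mol: within the allowance. This step belongs to the 36 steps counted.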